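The bonds to be made and broken are read from `CO[C:3](=[CH2:8])[O:5][CH2:4][C:7](c1cccnc1)=[CH2:6]>>CO[C:3]([CH2:8][CH2:6][C:7](c1cccnc1)=[CH2:4])=[O:5]`: C8-C6 forms and O5-C4 breaks. As drawn, from left to right, this step is a Claisen-type [3,3]-sigmatropic rearrangement of an allyl vinyl or allyl aryl ether, sulfide or amine. In the reactant, O5 joins C4 to C3, and C3 carries the methoxy group and the methylene end C8. C4 is bonded to C7, which carries the pyridine ring and the methylene end C6. In the same step C3-O5 rises to a double bond, C4-C7 rises to a double bond, C8-C3 drops to a single bond and C7-C6 drops to a single bond. C3 then belongs to an ester group, and C4 is a methylene end on C7.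

The saddle point and the minima on both sides were optimised at B3LYP-D3(BJ)/def2-SVP. At the saddle point the reacting atoms form a ring of six atoms, in a chair shape. Every other level here is a single point on those structures. How high is the barrier on this set of structures? How far does the number differ from level to level, and what becomes of the reaction energy? Unless something else is named, an energy here is an electronic energy at B3LYP-D3(BJ)/def2-SVP in the gas phase and a barrier is counted from the reactant at its lowest located minimum. The geometry's own level yields a barrier that comes to 18.1 kcal/mol above the reactant at its lowest located minimum, in electronic energy at B3LYP-D3(BJ)/def2-SVP in the gas phase.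

The first single point keeps the basis set and changes the functional, with a barrier that comes to 20.6 kcal/mol above the reactant at its lowest located minimum, in electronic energy at B3LYP/def2-SVP//B3LYP-D3(BJ)/def2-SVP in the gas phase as its result. Keeping the functional of the optimisation, a change of basis set brings a barrier that comes to 15.8 kcal/mol above the reactant at its lowest located minimum, in electronic energy at B3LYP-D3(BJ)/6-31G(d)//B3LYP-D3(BJ)/def2-SVP in the gas phase. A second basis set with that functional brings a barrier that comes to 17.0 kcal/mol above the reactant at its lowest located minimum, in electronic energy at B3LYP-D3(BJ)/def2-TZVP//B3LYP-D3(BJ)/def2-SVP in the gas phase. Another functional on this second basis set produces a barrier that comes to 23.5 kcal/mol above the reactant at its lowest located minimum, in electronic energy at M06-2X/def2-TZVP//B3LYP-D3(BJ)/def2-SVP in the gas phase. One further functional on the same basis set produces a barrier that comes to 22.4 kcal/mol above the reactant at its lowest located minimum, in electronic energy at ωB97M-V/def2-TZVP//B3LYP-D3(BJ)/def2-SVP in the gas phase.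

The same structures also give the energy of the whole step. At the geometry's own level the calculation has a -37.9 kcal/mol reaction energy between the reactant and the product, each at its lowest located minimum, in electronic energy at B3LYP-D3(BJ)/def2-SVP in the gas phase. The change of functional returns a -34.5 kcal/mol reaction energy between the reactant and the product, each at its lowest located minimum, in electronic energy at B3LYP/def2-SVP//B3LYP-D3(BJ)/def2-SVP in the gas phase. The first change of basis set returns a -39.5 kcal/mol reaction energy between the reactant and the product, each at its lowest located minimum, in electronic energy at B3LYP-D3(BJ)/6-31G(d)//B3LYP-D3(BJ)/def2-SVP in the gas phase. The second returns a -37.6 kcal/mol reaction energy between the reactant and the product, each at its lowest located minimum, in electronic energy at B3LYP-D3(BJ)/def2-TZVP//B3LYP-D3(BJ)/def2-SVP in the gas phase. The two other functionals return a -35.2 kcal/mol reaction energy between the reactant and the product, each at its lowest located minimum, in electronic energy at M06-2X/def2-TZVP//B3LYP-D3(BJ)/def2-SVP in the gas phase and a -38.3 kcal/mol reaction energy between the reactant and the product, each at its lowest located minimum, in electronic energy at ωB97M-V/def2-TZVP//B3LYP-D3(BJ)/def2-SVP in the gas phase.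

Now each level is set against the geometry's own, in the same order. For the change of functional on the same basis set, from B3LYP-D3(BJ)/def2-SVP to B3LYP/def2-SVP//B3LYP-D3(BJ)/def2-SVP the barrier, counted from the reactant at its lowest located minimum, rises by 2.5 kcal/mol; both barriers are in electronic energy in the gas phase. For the first change of basis set, from B3LYP-D3(BJ)/def2-SVP to B3LYP-D3(BJ)/6-31G(d)//B3LYP-D3(BJ)/def2-SVP the barrier, counted from the reactant at its lowest located minimum, falls by 2.3 kcal/mol; both barriers are in electronic energy in the gas phase. For the second, from B3LYP-D3(BJ)/def2-SVP to B3LYP-D3(BJ)/def2-TZVP//B3LYP-D3(BJ)/def2-SVP the barrier, counted from the reactant at its lowest located minimum, falls by 1.1 kcal/mol; both barriers are in electronic energy in the gas phase. With the next functional, from B3LYP-D3(BJ)/def2-SVP to M06-2X/def2-TZVP//B3LYP-D3(BJ)/def2-SVP the barrier, counted from the reactant at its lowest located minimum, rises by 5.4 kcal/mol; both barriers are in electronic energy in the gas phase. With the one after it, from B3LYP-D3(BJ)/def2-SVP to ωB97M-V/def2-TZVP//B3LYP-D3(BJ)/def2-SVP the barrier, counted from the reactant at its lowest located minimum, rises by 4.3 kcal/mol; both barriers are in electronic energy in the gas phase.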